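I have the step in front of me: `N#Cc1cccc([C@@H:1]([CH:3]=[CH2:9])[S:4][C:5]#[N:8])c1>>N#Cc1cccc(/[CH:1]=[CH:3]\[CH2:9][N:8]=[C:5]=[S:4])c1`. The forecaster's first thought was that the step should pass through one cyclic transition state with no intermediate. It reasoned that no charge separation of any consequence would arise.

The step drawn here, read from left to right, is a [3,3]-sigmatropic rearrangement of an allylic cyanate or thiocyanate to an isocyanate or isothiocyanate.

Now I read the drawing myself. C1 carries the aryl ring, S4 and the vinyl carbons C3 and C9. S4 is joined to C5. C5 is joined to N8 by a triple bond. The aryl ring also bears a cyano group, meta to C1. On the right side, N8 sits on C9 and the double bond joins C1 and C3. So S4-C1 breaks and N8-C9 forms. C3-C9 drops to a single bond and C1-C3 rises to a double bond. N8-C5 drops to a double bond and C5-S4 rises to a double bond. I commit to that bookkeeping and go on.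

Next comes the height of the climb, as seen from the structures alone. The forecaster argued that the aryl ring should delocalize the partial radical or cationic character at C1. It reasoned that this should lower the barrier relative to an unsubstituted allyl thiocyanate. The forecaster assumed that the meta cyano group would withdraw inductively and would raise the barrier slightly. It judged that N8 would be a good nucleophilic partner for an open terminal carbon. The forecaster thought that the cis alkene of the product would place the aryl group pseudo-axial. It concluded that this would cost a little and would keep the barrier from being very low.

Then the lengths. The forecaster inferred that the benzylic position would let S4-C1 stretch well ahead of the closing of N8-C9. It expected S4-C1 to be long at the transition state and N8-C9 to be still quite far from its final length.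

Then the position on the path. The forecaster reasoned that the product would gain conjugation between alkene and aryl ring and that the isothiocyanate would be intrinsically favored. It concluded that the step should release energy and that the transition state should lie roughly midway, which it called central.

Now I open the calculation. The level is ωB97M-V/def2-TZVP//B3LYP-D3(BJ)/def2-SVP in the gas phase, the energies are given in electronic energy and a barrier is counted from the minimum at the reactant end of the path, unless something else is named. The path runs in one stage. The transition state carries a single imaginary frequency of 235i cm-1.

How high is the climb? Level after level on the same structures (the saddle point and the minima on both sides, from B3LYP-D3(BJ)/def2-SVP), the barrier in electronic energy above the minimum at the reactant end of the path in the gas phase reads 15.5 kcal/mol at B3LYP-D3(BJ)/def2-SVP, 15.8 kcal/mol at B3LYP/6-31G(d), 16.3 kcal/mol at B3LYP-D3(BJ)/def2-TZVP, 24.1 kcal/mol at ωB97X-D/6-311+G(d,p) and 25.7 kcal/mol at ωB97M-V/def2-TZVP. The blind forecast of 24.0 kcal/mol for the barrier in electronic energy above the minimum at the reactant end of the path at ωB97M-V/def2-TZVP//B3LYP-D3(BJ)/def2-SVP in the gas phase proved 1.7 kcal/mol too low, which counts as a hit. For the balance of the whole step, the calculation has a reaction energy that comes to -6.4 kcal/mol between the minima at the two ends of the path, in electronic energy at ωB97M-V/def2-TZVP//B3LYP-D3(BJ)/def2-SVP in the gas phase.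

I take the bond that forms. Its end point is N8-C9 at 1.44 Å at the product end of the path. The optimised structure has N8-C9 at 2.24 Å at the transition state. The forecast of 2.12 Å for N8-C9 proved 0.12 Å too short, which counts as a hit.

I turn to the bond that breaks. I start from S4-C1 at 1.90 Å at the reactant end of the path. Next comes S4-C1 at 2.67 Å at the transition state. On this distance, the forecast of 2.48 Å for S4-C1 proved 0.19 Å too short.

I want a scale for how far each bond has come. The bond orders are of Wiberg's kind, in the IAO basis and the charges are IAO charges, at B3LYP-D3(BJ)/def2-SVP. The computed values are a bond order of 0.25 for N8-C9 at the transition state and a bond order of 0.28 for S4-C1. Around the ring I read a bond order of 1.50 for C5-S4 and a bond order of 2.43 for N8-C5. The allyl part has a bond order of 1.44 for C1-C3 and a bond order of 1.49 for C3-C9.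

Now the motion itself. Of the stretching of the two forming and breaking bonds in the imaginary mode, N8-C9 makes up 73%. S4-C1 is further along than N8-C9 at the transition state. N8-C9 stands at 25% of its change in bond order at the transition state. S4-C1 stands at 69% of its change in bond order. The two forming and breaking bonds have made 47% of their change in bond order on average.

One question remains, the place of the saddle point along the path. The blind forecast that the transition state would be central holds: the transition state is central.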